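The forecaster could see the drawn structures, the list of bonds that change, and the level and medium of the calculation; it saw no energy, no distance and no bond order. The reactant is `N=[C:3]=[CH:8][CH:2]1N=[CH:6]1`: a three-membered ring made of C2, C6 and a nitrogen atom, with a double bond between C6 and that nitrogen. C2 carries the side chain, in which C8 is doubly bonded to C3 and C3 is doubly bonded to a terminal nitrogen. The product is `[H]/N=[C:3]1/[CH:6]=N[CH:2]=[CH:8]1`: a five-membered ring made of C3, C6, the ring nitrogen, C2 and C8, with the terminal nitrogen as an exocyclic imine on C3. Setting the two pictures side by side, C6-C2 breaks and C3-C6 forms. In the drawn structures C3-C8 drops to a single bond and C2-C8 rises to a double bond. The reacting atoms C2, C6, C3 and C8 form a ring of four atoms at the transition state.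

The forecaster reasoned that the small unsaturated ring would give up a large amount of energy on opening. It reasoned that C3 should be a ready receiver for C6, since the central carbon of the cumulated chain was thought to be electrophilic. The forecaster assumed that C3 and C6 would stand close to each other through the short link of C8 and C2, so that the needed reorganisation was expected to be small. The forecaster argued that a step expected to release so much energy should have a transition state like the reactant. The ring bond was therefore expected to be only moderately stretched, and the new bond was expected to be long. The forecaster thought that opening a ring bond between two carbon atoms would cost something, but it expected the opening ring and the receiver at C3 to keep the barrier moderate.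

For the geometry of the saddle point the calculation gives C6-C2 at 1.78 Å and C3-C6 at 2.22 Å at the transition state. For the electronic side of the same picture, bond orders are Wiberg bond orders in the IAO basis and charges are IAO charges, at B3LYP-D3(BJ)/def2-SVP on the data set's geometries. The calculation gives a C6-C2 bond order of 0.56 at the transition state and a C3-C6 bond order of 0.30. The two bonds that change only in order show a C3-C8 bond order of 1.50 and a C2-C8 bond order of 1.25. On the share of the change in each: C6-C2 has made 43% of its change in bond order, and C3-C6 has made 29% of its change in bond order. As an average, the two forming and breaking bonds have made 36% of their change in bond order on average. The charges at the three ring-forming carbon atoms are C6 with a charge of -0.05 e, C3 with a charge of 0.19 e and C2 with a charge of 0.05 e.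

The remaining question is the height of the saddle point, and for the energies the level is B3LYP-D3/TZVP in the gas phase and the energies are given in electronic energy, unless something else is named; a barrier is counted from the reactant as the data set optimised it on its own. The RGD1 data set reports no path followed from this saddle point at a DFT level; it assigned the saddle point to this reaction with a trained classifier; the energies, at B3LYP-D3/TZVP, are the set's own, and the bond orders and charges are ours, at B3LYP-D3(BJ)/def2-SVP on the set's geometries. The data set lists this step in the opposite direction: the side told here as the reactant is the one that it lists as the product, and the barrier told here is counted from the data set's own energies of the saddle point and of that side. The calculation gives a 41.8 kcal/mol barrier in electronic energy at B3LYP-D3/TZVP in the gas phase (above the reactant as the data set optimised it on its own). Between the two sides it gives a reaction energy of -41.0 kcal/mol in electronic energy at B3LYP-D3/TZVP in the gas phase (between the molecules of the two sides, each as the data set optimised it on its own). For the back reaction it gives an 82.7 kcal/mol reverse barrier in electronic energy at B3LYP-D3/TZVP in the gas phase (above the product as the data set optimised it on its own).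

The verdicts are taken item by item. On the breaking ring bond: the blind forecast of 1.98 Å for C6-C2 at the transition state is 0.20 Å longer than the calculated value. On the forming bond: the forecast of 2.15 Å for C3-C6 is 0.07 Å shorter than the calculated value and counts as a hit. On the position of the saddle point: the blind forecast that the transition state would be early holds: the saddle point is early. On the barrier: the blind forecast of 24.0 kcal/mol for the barrier in electronic energy at B3LYP-D3/TZVP in the gas phase (above the reactant as the data set optimised it on its own) lies 17.8 kcal/mol under the calculated value.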